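`CC(C)C/[C:5](C)=[S+:3]/[O-:8].FC(F)(F)[C:4]#[CH:6]`

Which bonds between C5, C6, C4, O8 and S3 have to be made and broken in `CC(C)C/[C:5](C)=[S+:3]/[O-:8].FC(F)(F)[C:4]#[CH:6]>>CC(C)C[C@:5]1(C)[S:3][O:8][C:4](C(F)(F)F)=[CH:6]1`?

As drawn, from left to right, this step is a 1,3-dipolar cycloaddition of a sulfine (a thiocarbonyl oxide) to an alkyne.

Two bonds form, C5-C6 and O8-C4, and none breaks. C5-S3 drops to a single bond and C6-C4 drops to a double bond. S3-O8 is drawn as a single bond on both sides of the arrow.

What does each molecule bring? The left-hand molecule is the sulfine, with C5 joined to S3 by a double bond and O8 attached to S3. S3 carries the formal positive charge and O8 the formal negative charge. The right-hand molecule is a terminal alkyne, with C4 and C6 joined by the triple bond.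

What sits at these atoms beyond the bonds already named? C5 bears a methyl group and an isobutyl group. C4 bears the trifluoromethyl group, and C6 bears one hydrogen. S3 and O8 carry no further substituent.

Which alkyne carbon meets which end of the sulfine? As drawn, C6, the carbon with the hydrogen, goes to C5. C4, the carbon with the trifluoromethyl group, goes to O8.

How are the reacting atoms arranged at the saddle point? In the calculation, C5, C6, C4, O8 and S3 form a ring of five atoms there.

What is new in the product? A five-membered ring holds one sulfur, one oxygen and three carbons, with its double bond between C4 and C6. The formal charges on S3 and O8 are gone, and C5 now carries four different groups and is a stereocentre.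

On geometries from B3LYP-D3(BJ)/def2-SVP throughout: electronic energies in the gas phase, with barriers from the separated molecules.

This step's barrier reads 12.3 kcal/mol at B3LYP-D3(BJ)/def2-SVP and 20.6 kcal/mol at B3LYP-D3(BJ)/def2-TZVP, a move by +8.3 kcal/mol.

In its class, 511 steps computed alike, the same change comes to +8.2 kcal/mol in the median and to between +6.9 kcal/mol and +9.8 kcal/mol in eight of ten: this step lies inside that span.

In eight of ten or more of these steps the class's median, added to the barrier at B3LYP-D3(BJ)/def2-SVP, gave the barrier at B3LYP-D3(BJ)/def2-TZVP to within 1.6 kcal/mol: on a next step of the class computed alike allow for that much.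

On this step itself 12.3 kcal/mol with the median added gives 20.5 kcal/mol, 0.1 kcal/mol from the 20.6 kcal/mol at B3LYP-D3(BJ)/def2-TZVP: within that allowance.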